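Let us put the step on the board and read it slowly: `CC(C)(C)[C:10](/[CH:3]=[CH:1]\[CH:9]=[CH2:7])=[CH:11]/[CH:5]=[CH2:4]>>CC(C)(C)[C:10]1=[CH:3]/[CH:1]=[CH:9]\[CH2:7][CH2:4]/[CH:5]=[CH:11]\1`. One bond has to be made, C7-C4, and it joins the two methylene ends of the chain. None is drawn as breaking. C7-C9, C1-C3, C10-C11 and C5-C4 drop to single bonds, while C9-C1, C3-C10 and C11-C5 rise to double bonds. Drawn that way, `CC(C)(C)C1=C/C=C\CC/C=C\1` is an eight-membered ring carrying a tert-butyl group.

The step drawn here, read from left to right, is an 8 pi electrocyclic ring closure of an octatetraene. The barrier is counted from the lowest conformer of the tetraene; the reactant end of the computed path is a coiled form of the chain that lies above that conformer, so a height counted from that end is smaller and is not the barrier of the reaction.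

So we have a question to put before we write any height on the board. When we say "the barrier", which kind of energy do we mean, and from which minimum do we count? And how far does the number move when we change either choice?

We need one convention to begin with: unless the sentence names something else, read every energy as electronic energy at ωB97M-V/def2-TZVP on geometries from B3LYP-D3(BJ)/def2-SVP in the gas phase and every barrier as measured from the reactant at its lowest located minimum. For the bare electronic energy, the calculation has a barrier of 21.1 kcal/mol at ωB97M-V/def2-TZVP//B3LYP-D3(BJ)/def2-SVP in the gas phase, in electronic energy, above the reactant at its lowest located minimum.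

Now we take the kinds of energy one at a time. With the zero-point term included, we write down a barrier of 22.1 kcal/mol at ωB97M-V/def2-TZVP//B3LYP-D3(BJ)/def2-SVP in the gas phase, in electronic energy with zero-point energy, above the reactant at its lowest located minimum. Enthalpy is next on the board, with a barrier of 21.0 kcal/mol at ωB97M-V/def2-TZVP//B3LYP-D3(BJ)/def2-SVP in the gas phase, in enthalpy, above the reactant at its lowest located minimum. Free energy comes after that, and the harmonic treatment gives a barrier of 23.9 kcal/mol at ωB97M-V/def2-TZVP//B3LYP-D3(BJ)/def2-SVP in the gas phase, in free energy (harmonic, 1 atm), above the reactant at its lowest located minimum. The low modes, handled after Grimme, give a barrier of 23.4 kcal/mol at ωB97M-V/def2-TZVP//B3LYP-D3(BJ)/def2-SVP in the gas phase, in free energy (low modes after Grimme, 1 atm), above the reactant at its lowest located minimum.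

There is one more choice to make. For a dissolved species, the standard state of a free energy is the reference concentration at which that free energy is quoted. On the molar footing, the harmonic treatment gives a barrier of 23.9 kcal/mol at ωB97M-V/def2-TZVP//B3LYP-D3(BJ)/def2-SVP in the gas phase, in free energy (harmonic, 1 M), above the reactant at its lowest located minimum. With the Grimme treatment on that same footing, we have a barrier of 23.4 kcal/mol at ωB97M-V/def2-TZVP//B3LYP-D3(BJ)/def2-SVP in the gas phase, in free energy (low modes after Grimme, 1 M), above the reactant at its lowest located minimum.

Now the zero of the count. The minimum at the reactant end of the path is a starting point of its own, and from it we read a barrier of 12.9 kcal/mol at ωB97M-V/def2-TZVP//B3LYP-D3(BJ)/def2-SVP in the gas phase, in electronic energy, above the minimum at the reactant end of the path.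

Where does the step lead? We find a -23.3 kcal/mol reaction energy at ωB97M-V/def2-TZVP//B3LYP-D3(BJ)/def2-SVP in the gas phase, in electronic energy, between the minima at the two ends of the path. We also find a -22.8 kcal/mol reaction energy at B3LYP-D3(BJ)/def2-SVP in the gas phase, in electronic energy, between the minima at the two ends of the path.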